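`c1ccc([N-:6][N+:8]#[CH:4])cc1.Br[C:9]#[CH:2]`

Student: Which bonds change when these two molecules join, and how high is the climb on the way?

Tutor: The bonds to be made are C4-C2 and N6-C9, and the whole change is written `c1ccc([N-:6][N+:8]#[CH:4])cc1.Br[C:9]#[CH:2]>>Br[c:9]1[n:6](-c2ccccc2)[n:8][cH:4][cH:2]1`. Let us read the reactants one at a time. In `[CH:4]#[N+:8][N-:6]c1ccccc1` a phenyl ring stands on N6, which bears the formal negative charge. N6 is joined to N8, which bears the formal positive charge, and N8 is triply bonded to C4, a carbon with one hydrogen. In `[CH:2]#[C:9]Br` a bromine stands on C9, and C9 is triply bonded to C2, the carbon with the hydrogen. So the chain N6, N8, C4 has two ends, and the triple bond has two ends as well: C4 meets C2, and N6 meets C9. The drawing marks no bond as broken outright. The product `Br[c:9]1[cH:2][cH:4][n:8][n:6]1-c1ccccc1` has a ring of five atoms. Going round it we meet C9, N6, N8, C4 and C2, with the phenyl ring on N6 and the bromine on C9.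

The step drawn here, read from left to right, is a 1,3-dipolar cycloaddition of a nitrile imine to an alkyne.

Three things stay open: the place of the transition state on the path, its height, and the order in which the two new bonds change. For the numbers to come, the level is B3LYP-D3(BJ)/def2-SVP in the gas phase, the energies are given in electronic energy and a barrier is counted from the complex of the two partners, unless something else is named. Charges are IAO charges and bond orders are Wiberg bond orders in the IAO basis.

Where does the transition state lie on the path? The transition state is reached at 17% of the stretch of the path in which the bonds change. And how far have the bond changes come there? Judged by how far the bond changes have come at the transition state, 14% on average (under 40% early, over 60% late), the transition state is early; the per cent of the stretch says where it lies on the way, which is another measure.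

How high does it stand? The calculation gives a barrier that comes to 10.0 kcal/mol in electronic energy above the complex of the two partners at B3LYP-D3(BJ)/def2-SVP in the gas phase. Beside it stands a barrier that comes to 12.4 kcal/mol in electronic energy above the complex of the two partners at ωB97M-V/def2-TZVP//B3LYP-D3(BJ)/def2-SVP in the gas phase.

Now keep your eye on C4-C2 and N6-C9. 24% into the stretch of the path in which the bonds change, the electronic energy at B3LYP-D3(BJ)/def2-SVP in the gas phase stands at 9.0 kcal/mol above the complex of the two partners; C4-C2 is 2.20 Å long (bond order 0.34), N6-C9 is 2.49 Å long (0.21). Stay with C2, C4, N6 and C9. 75% into that stretch the energy stands at -57.0 kcal/mol; C4-C2 is 1.48 Å long (bond order 1.13), N6-C9 is 1.87 Å long (0.81).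

The path goes on beyond the point at 75% of that stretch: the energy there is still 48.2 kcal/mol above the minimum at the product end of the path. The calculation finds a reaction energy of -105.2 kcal/mol in electronic energy between the minima at the two ends of the path at B3LYP-D3(BJ)/def2-SVP in the gas phase.

Do C4-C2 and N6-C9 change together, or one after the other? Along the path N6-C9 lags behind C4-C2. C4-C2 has made half of its change by 40% of the stretch of the path in which the bonds change, while N6-C9 has made half of its change by 60% of that stretch. The path has a single stage.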